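Exam question: which bonds are made and broken in `O=C(C(F)(F)F)[C@@H:9]1[CH:5]=[CH:1][CH2:4][O:3][S@:2]1=O>>O=C(C(F)(F)F)/[CH:9]=[CH:5]/[CH:1]=[CH2:4].O=[S:2]=[O:3]`, and what are the molecules on its two sides?

Two bonds have to be broken, C9-S2 and C4-O3, and the bonds to be made are double bonds between atoms already joined: C9-C5, C1-C4 and O3-S2 each rise to a double bond, while C5-C1 drops to a single bond.

The step drawn here, read from left to right, is a retro-hetero-Diels-Alder loss of sulfur dioxide from a sultine to a diene.

The sultine `O=C([C@@H:9]1[CH:5]=[CH:1][CH2:4][O:3][S@:2]1=O)C(F)(F)F` is a ring of six atoms, running S2, C9, C5, C1, C4, O3 and back to S2. S2 also carries an oxygen doubly bonded outside the ring. C9 carries one hydrogen and, outside the ring, a carbonyl group whose carbon bears a trifluoromethyl group. C4 is a methylene group. C9 and S2 are both stereocentres as drawn. On the product side stand two separate molecules. The diene `[CH2:4]=[CH:1]/[CH:5]=[CH:9]/C(=O)C(F)(F)F` is an open chain of C4, C1, C5 and C9, with a methylene end at C4 and the carbonyl group on C9, and its C9-C5 double bond is drawn with the carbonyl carbon and C1 on opposite sides. Sulfur dioxide `O=[S:2]=[O:3]` holds S2 with O3 and the oxygen that stood outside the ring.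

By reaction energy is meant the difference between the separate, relaxed molecules of the two sides; all energies are electronic energies in the gas phase; the two levels differ in how the energy is computed, not in the structures: the geometries are those of B3LYP-D3(BJ)/def2-SVP.

This step's reaction energy is 7.4 kcal/mol at B3LYP-D3(BJ)/def2-SVP and -4.2 kcal/mol at B3LYP-D3(BJ)/def2-TZVP; that is a shift of -11.6 kcal/mol; so the reaction energy changes sign with the level.

In this class, with 326 steps counted, the shift has a median of -10.8 kcal/mol, eight of ten from -11.6 kcal/mol to -10.1 kcal/mol; this step is among those counted and lies at the lower end of that span.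

With a further step of this class in hand, the reaction energy at B3LYP-D3(BJ)/def2-TZVP is estimated as the one at B3LYP-D3(BJ)/def2-SVP less 10.8 kcal/mol, give or take 0.8 kcal/mol (how far that span reaches from its median); what the margin covers is the shift's spread among the counted steps, not the error of either level.

Worked on this step, 7.4 kcal/mol less 10.8 kcal/mol makes -3.4 kcal/mol; the value computed at B3LYP-D3(BJ)/def2-TZVP is -4.2 kcal/mol; the difference, 0.8 kcal/mol, is inside the margin.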